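`[BH3-:6][NH3+:8].Fc1cccc([CH:5]=[O:3])c1>>[BH2:6][NH2:8].Fc1cccc([CH2:5][OH:3])c1`

`[BH3-:6][NH3+:8].COC(OC)[CH:5]=[O:3]>>[BH2:6][NH2:8].COC(OC)[CH2:5][OH:3]`

Taken from left to right as drawn, the one reaction is a transfer of two hydrogens from an amine borane to a carbonyl group and so is the other.

Both reactions start from the same amine borane, in which B6 bears three hydrogens and a formal negative charge and N8 bears three hydrogens and a formal positive charge. Both end in the same boron-nitrogen molecule, with two hydrogens on each of B6 and N8 and with both atoms neutral. The second molecule on the left-hand side is in each case an aldehyde, with C5 doubly bonded to O3 and carrying one hydrogen; the right-hand side has a primary alcohol in its place. The right-hand side has two bonds that the left-hand side lacks, H8-O3 and H6-C5. Two bonds of the left-hand side are gone, H8-N8 and B6-H6. The C5-O3 bond drops to a single bond. The one group that differs between the reactions is the group on C5. In the 3-fluorophenyl member it is a benzene ring with fluorine on a carbon meta to the point of attachment; in the dimethoxymethyl member it is a carbon bearing one hydrogen and two methoxy groups. On both sides of each reaction, the attachment carbon of this group is bonded directly to C5 and stands next to an atom whose bonds change, and the fluorine and the methoxy groups stand further off.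

Neither kind of energy has structures of its own: structures and harmonic frequencies are those of B3LYP-D3(BJ)/def2-SVP; two reaction energies within 1.0 kcal/mol of each other are too close to call; otherwise the more negative one is named as the lower; one definition serves both members: right-hand side less left-hand side, taken between the separate, relaxed molecules of the two sides; neither the level nor the medium changes: each number is a reaction energy at B3LYP-D3(BJ)/def2-SVP in the gas phase; zero-point correction means adding, for each molecule, the energy that its harmonic vibrations keep at absolute zero. In electronic energy the reaction energy of the 3-fluorophenyl member is -18.4 kcal/mol and that of the dimethoxymethyl member -28.4 kcal/mol: a difference of 10.0 kcal/mol, and the dimethoxymethyl member lies lower. In the zero-point-corrected energy, -17.2 kcal/mol is computed as the reaction energy of the 3-fluorophenyl member, -26.3 kcal/mol as that of the dimethoxymethyl member; the dimethoxymethyl member's reaction energy is the lower of the two, by 9.1 kcal/mol. Subtracting the 3-fluorophenyl member's reaction energy from the dimethoxymethyl member's gives the energy of a formal exchange: the dimethoxymethyl member's reaction forwards, the 3-fluorophenyl member's backwards. Between electronic energy and the zero-point-corrected energy the shifts in reaction energy are +1.2 kcal/mol for the 3-fluorophenyl member, +2.1 kcal/mol for the dimethoxymethyl member; the difference reads -10.0 kcal/mol in electronic energy and -9.1 kcal/mol in the zero-point-corrected energy and so changes by 0.9 kcal/mol. The count for this class covers 271 pairs built from 249 reactions: this change of the kind of energy shifts a reaction energy by 1.5 kcal/mol and the difference within a pair by 0.2 kcal/mol, median sizes; in eight pairs out of ten the difference changes by at most 0.4 kcal/mol; a lower member can be named in electronic energy in 198 pairs: in the zero-point-corrected energy the same member is lower in 186, the other in none, and the call is too close in 12; this pair is part of that count. For a pair of the class that was not counted, the difference in electronic energy is kept as the estimate in the zero-point-corrected energy, with 0.4 kcal/mol either way covering eight cases out of ten; of the 198 ranked pairs the ranking survives in 186; the 0.2 kcal/mol of a difference compares with 1.5 kcal/mol for a reaction energy on its own: at least double; agreement between the two settings is counted; the accuracy of the harmonic treatment is a separate matter. This pair's own difference changes by 0.9 kcal/mol between the two settings, outside the rule's 0.4 kcal/mol; the dimethoxymethyl member stays the lower member, in electronic energy and in the zero-point-corrected energy.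

How often such an estimate holds was counted on some computed cases of the class; for further cases it may hold less often.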